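`COC(OC)[C:3]1=[CH:7][S:2][C@H:6]1C>>COC(OC)/[C:3]([CH:7]=[S:2])=[CH:6]\C`

`COc1ccc([C:3]2=[CH:7][S:2][C@@H:6]2C)cc1>>COc1ccc(/[C:3]([CH:7]=[S:2])=[CH:6]\C)cc1`

Read from left to right, both reactions drawn here are of one class: each is a four-electron ring opening of a 2H-thiete.

Both reactions start from the same core. Each starting material is a four-membered ring of one sulfur and three carbons with one carbon-carbon double bond in it. Going round the ring, the labelled atoms run S2, C6, C3, C7. C6 is the saturated ring carbon; it carries a hydrogen and a methyl group and is a stereocentre. C7 carries a hydrogen. In both reactions one bond breaks, S2-C6, so the ring opens. C7-C3 drops to a single bond, while S2-C7 and C3-C6 each rise to a double bond. The one change between the two reactions sits on C3. In the dimethoxymethyl member, C3 carries a carbon bearing two methoxy groups and a hydrogen. In the 4-methoxyphenyl member, C3 carries a benzene ring with a methoxy group para to the point of attachment. The group is on C3, which is not an end of the breaking bond but is bonded to C6, and C3 is itself an end of C7-C3 and C3-C6. Each product is an open-chain thioaldehyde: the thioaldehyde carbon C7 hangs on C3, and C3 is double-bonded to C6, which keeps its methyl group.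

Both kinds of energy rest on the geometries computed at B3LYP-D3(BJ)/def2-SVP, and the harmonic frequencies are computed there too; the level and the medium stay the same throughout: B3LYP-D3(BJ)/def2-SVP, in the gas phase; the two barriers have the same kind of zero: the reactant at its lowest located minimum; at 1.0 kcal/mol or less a gap counts as too close to call; a zero-point-corrected energy holds the electronic energy and the zero-point energy of the harmonic vibrations.

In electronic energy one finds a barrier of 20.8 kcal/mol for the dimethoxymethyl member and of 22.3 kcal/mol for the 4-methoxyphenyl member; the dimethoxymethyl member's is the lower by 1.5 kcal/mol.

For the dimethoxymethyl member the barrier in the zero-point-corrected energy is 19.6 kcal/mol, for the 4-methoxyphenyl member it is 21.0 kcal/mol; the gap is 1.4 kcal/mol, and the lower barrier is the dimethoxymethyl member's.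

With the change of the kind of energy the dimethoxymethyl member's barrier moves by -1.2 kcal/mol and the 4-methoxyphenyl member's by -1.3 kcal/mol; the gap between the two, counted as the 4-methoxyphenyl member's barrier less the dimethoxymethyl member's, changes from +1.5 kcal/mol to +1.4 kcal/mol, by 0.1 kcal/mol.

With 114 pairs of 91 reactions of this class counted, a barrier's move has a median size of 1.1 kcal/mol, a gap's move one of 0.1 kcal/mol, and eight of ten gaps move by no more than 0.4 kcal/mol; counted over the 72 pairs whose gap is called in electronic energy: the same order in the zero-point-corrected energy in 71, the other order in none, too close to call in 1; the count takes in this pair too.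

With a further pair of the class in view, carry the gap over from electronic energy to the zero-point-corrected energy unchanged and allow 0.4 kcal/mol, which covers eight cases of ten; the barriers themselves move at least twice as far: 1.1 kcal/mol in the median against 0.1 kcal/mol; the 0.4 kcal/mol comes from the spread of the gaps' moves and says nothing of the error of the harmonic treatment.

With 0.1 kcal/mol, the move of this pair's gap lies within the allowance of 0.4 kcal/mol; the dimethoxymethyl member has the lower barrier in electronic energy and in the zero-point-corrected energy alike: the order holds.

How often such an estimate holds was counted on some computed cases of the class; for further cases it may hold less often.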